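How high is the barrier when the substrate meets the cyclopentadiene beside the diphenylsquaramide, and how far apart are the reacting carbons at the saddle point?

Seeing `O(C)c1cc(C(=O)/[CH:5]=[CH:2]/c2[nH]ccc2)ccc1OC.[CH:7]1=[CH:9][CH:8]=[CH:3]C1.c1ccccc1Nc1c(c(=O)c1=O)Nc1ccccc1>>[CH:8]1[C@@H:3]2C[C@@H:7]([C@@H:2](c3ccc[nH]3)[C@@H:5]2C(=O)c2cc(c(OC)cc2)OC)[CH:9]=1.O=c1c(c(c1Nc1ccccc1)Nc1ccccc1)=O`, the forecaster thought that the two new bonds would close in one concerted act, but unevenly. The forecaster had the structures, the changing bonds, the method and the questions, and no number. As drawn, the step is a Diels-Alder reaction of an unsaturated carbonyl compound with a squaramide beside it.

Read the drawing with me. In the substrate, C5 and C2 are the two carbons of the alkene: C5 is bonded to the ketone carbon, and C2 is bonded to the pyrrole ring. In the cyclopentadiene, C7 and C3 are the two ends of the diene, with C9 and C8 between them. The product has the new bonds C2-C7 and C5-C3, and the diphenylsquaramide appears unchanged on both sides.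

The forecaster reasoned that the diphenylsquaramide would bind the ketone oxygen through the hydrogens on its two nitrogens, and that this contact would drain electron density from the alkene. It reasoned that the ketone would make C2 the more electrophilic end of that alkene, with the larger acceptor orbital coefficient. C7 should therefore bond to C2 ahead of the C5-C3 closure. The forecaster expected the contact at the oxygen to increase this imbalance.

Other features were expected to oppose the reaction. The forecaster argued that the pyrrole ring would push electron density through the alkene into the carbonyl, and that this would deactivate the alkene. It reasoned that the dimethoxyphenyl ring would make the carbonyl less electrophilic. The forecaster judged this alkene to be considerably poorer than a simple vinyl ketone, and it thought that the lost conjugation would raise the barrier. The forecaster assumed that the contact at the oxygen would recover some of that cost. The forecaster guessed a barrier by weighing these effects against each other. It concluded that the transition state would be clearly uneven, with C2-C7 the shorter distance and C5-C3 the longer.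

Now for the energy. Gas-phase electronic energy is meant, counted from the starting minimum; in that minimum the molecules lie together as a single complex. Both geometries and energies are those of OrbMol v2 (a neural network potential). The potential stands in for ωB97M-V with def2-TZVPD. Geometries and energies both include a correction from a small network taught on related steps at the potential's target DFT level.

The computation shows a 21.1 kcal/mol barrier. The blind forecast of 17.0 kcal/mol for the barrier ended up 4.1 kcal/mol too low. The step as a whole comes with an energy change of -13.8 kcal/mol from start to end of the path, the products staying together as one complex. The barrier is counted from a single arrangement and conformer of the partners, and a lower one may exist.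

Next, the bonds themselves. The Wiberg bond orders stem from GFN2-xTB. The two new bonds show a bond order of 0.41 for C2-C7 in the transition structure and a bond order of 0.22 for C5-C3. The alkene of the substrate has a bond order of 1.35 for C5-C2. Around the diene, the saddle point has a bond order of 1.40 for C7-C9, a bond order of 1.40 for C9-C8 and a bond order of 1.51 for C8-C3.

That leaves the distances. In the product, the new bonds appear with C2-C7 at 1.57 Å at the end of the path and a C5-C3 distance of 1.58 Å at the product end. The computed saddle point shows C2-C7 of length 2.03 Å. The guess of 2.08 Å for C2-C7 turned out 0.05 Å too long. The other new bond shows a C5-C3 separation of 2.39 Å at the saddle point. The guess of 2.55 Å for C5-C3 turned out 0.16 Å too long. The drawing leaves out a hydrogen bond from a hydrogen on nitrogen of the diphenylsquaramide to a carbonyl oxygen (two bonds from C5), present at all three points. Not drawn is a hydrogen bond at all three points, from another hydrogen on nitrogen of the diphenylsquaramide to a carbonyl oxygen (two bonds from C5). The carbonyl group on the alkene lies under the diene (endo), and the other approach is not told here.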